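Which bonds change in the step `[CH2:6]=[CH2:9].NO[C:3](N)([OH:8])[CH3:5]>>NO[C:3](N)=[O:8].[CH3:6][CH2:9][CH3:5]`, and what barrier does the calculation give for it?

C6-H8 and C9-C5 must form, and H8-O8 and C5-C3 must break. The steps of its class are taken from two public data sets and computed anew: those in which the same pattern of bonds between the same elements forms, breaks and changes in order.

One reactant is ethene, `[CH2:6]=[CH2:9]`: C6 and C9 are joined by a double bond, and each of these two carbons bears two hydrogens and no other group. The other reactant, `[CH3:5][C:3](N)([OH:8])ON`, has a saturated carbon, C3, at its centre. C3 bears four different groups: the methyl group of C5, the hydroxyl group of O8 with H8 on it, an amino group, and an aminooxy group bound through its oxygen. Neither the amino group nor the aminooxy group changes a bond in this step, and both stay on C3. All four molecules are drawn neutral, and none of them contains a ring as drawn.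

Two pieces of the second reactant pass over to ethene. H8 leaves O8 and ends on C6. The methyl group of C5, with its three hydrogens, leaves C3 and ends on C9. C9-C6 drops to a single bond, and C3-O8 rises to a double bond. At the saddle point the reacting atoms form a ring of six atoms: C6, H8, O8, C3, C5 and C9, in that order around the ring.

New in the products are a carbonyl group in `NO[C:3](N)=[O:8]`, where C3 now bears O8 by a double bond beside its amino and aminooxy groups, and the three-carbon chain of propane, `[CH3:6][CH2:9][CH3:5]`, with C9 in the middle and H8 as one of the three hydrogens on C6.

Both barriers are electronic energies in the gas phase, counted from the separated molecules, on geometries from B3LYP-D3(BJ)/def2-SVP. This step's barrier reads 79.6 kcal/mol at M06-2X/def2-TZVP and 79.7 kcal/mol at ωB97M-V/def2-TZVP, a move by +0.1 kcal/mol. Over 68 steps of the class, computed alike, that change has a median of -0.3 kcal/mol; its middle eight tenths run from -1.1 kcal/mol to +1.4 kcal/mol: this step lies inside that span. The class's median move, -0.3 kcal/mol, is small: what counts on a next step of this class computed alike is the allowance: the barrier at M06-2X/def2-TZVP with the median added came within 1.7 kcal/mol of the barrier at ωB97M-V/def2-TZVP in eight of ten or more of these steps. On this step itself 79.6 kcal/mol with the median added gives 79.3 kcal/mol, 0.4 kcal/mol from the 79.7 kcal/mol at ωB97M-V/def2-TZVP: within that allowance; with nothing added the two barriers lie 0.1 kcal/mol apart; this step is one of the 68 steps counted.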